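`[CH:7]#[N+:3][O-:4].C[C:6]1=[CH:8]CCC1=O`

Two bonds have to be made and none broken outright: C7-C6 forms, O4-C8 forms, C7-N3 drops from a triple to a double bond, and C6-C8 drops to a single bond. One molecule is `[CH:7]#[N+:3][O-:4]`, a chain of three atoms running C7, N3, O4. C7 carries one hydrogen and no other group, N3 carries the formal plus charge, and O4 carries the formal minus charge. The other molecule is `C[C:6]1=[CH:8]CCC1=O`, a ketone built on a five-membered ring of carbons, with a double bond inside the ring. C6 and C8 are the two ends of that double bond. C6 stands beside the carbonyl carbon, carries a methyl group and has no hydrogen. C8 carries one hydrogen and is joined to a methylene group of the ring; a second methylene group links that one to the carbonyl carbon.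

The product is `C[C@@:6]12C(=O)CC[C@@H:8]1[O:4][N:3]=[CH:7]2`, two five-membered rings that share the atoms C6 and C8. One is the old carbon ring, with its ketone still in place. The other is new and runs C6, C8, O4, N3, C7 and back to C6. The methyl group stays on C6, whose four neighbours are now the methyl carbon, the carbonyl carbon, C8 and C7. C8 keeps its hydrogen and also holds O4, a methylene carbon and C6. C7 keeps its hydrogen too. N3 and O4 stay joined, and the formal charges on them are gone from the drawn product. As drawn, the product has a defined configuration at both C6 and C8, the two atoms where the rings meet.

As drawn, this reaction is a 1,3-dipolar cycloaddition of a nitrile oxide to an alkene; a card of that class is counted over 34 such reactions that we have computed ourselves, each with a path that joins its two ends; all of them pair a nitrile oxide with a cyclic enone, come from parent structures in which the group on the nitrile oxide's carbon and the group on the double-bond carbon beside the carbonyl carbon of the cyclopentenone are varied, and have 10 to 12 non-hydrogen atoms in all. Energies are electronic energies at ωB97M-V/def2-TZVP//B3LYP-D3(BJ)/def2-SVP in the gas phase; a barrier counts from the separated molecules. Eight of ten barriers of the card lie between 8.8 kcal/mol and 15.0 kcal/mol; the median is 12.2 kcal/mol. The card's test on itself: each member is left out in turn and given the median of the others; the mean absolute error is 2.3 kcal/mol, and 41% of the estimates lie within two kcal/mol. For this reaction the estimate, the median of the other members, is 12.0 kcal/mol. Calculated, the barrier is 14.7 kcal/mol. That lies inside the span of the card's middle eight tenths. The estimate came out 2.7 kcal/mol too low, a miss about as large as the card's mean error of 2.3 kcal/mol. At the saddle point, for C7-C6 eight of ten of the card's reactions have 2.11 Å to 2.26 Å, the card estimates 2.21 Å, and the calculation gives 2.18 Å; for O4-C8 eight of ten of the card's reactions have 2.16 Å to 2.56 Å, the card estimates 2.31 Å, and the calculation gives 2.28 Å. By how far its bonds have changed, this is an early transition state.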